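The forecaster could see the drawn structures, the three bonds that change, the level of theory and the medium; it could see no energy, no length and no bond order. The reactant `C1NC12[CH2:3]O[CH2:9]2` is a spiro compound in which a four-membered ring holding one oxygen shares a single carbon with a three-membered ring holding one nitrogen. C3 and C9 are the two ring carbons on either side of the oxygen, and each gives up one hydrogen. C3-H3 breaks, C9-H9 breaks, and H3-H9 forms, so molecular hydrogen leaves. What remains is `[CH:9]1=[O+][CH-:3]C12CN2`, drawn with a negative formal charge on C3 and a positive formal charge on an oxygen that is doubly bonded to C9.

The forecaster reasoned that the loss of hydrogen across the oxygen would leave no ordinary double bond between carbons to repay two broken bonds to hydrogen. It thought the charge-separated product should therefore lie high in energy. The forecaster judged that the neighbouring groups would offer little help beyond the lone pairs of the oxygen. On these arguments it expected a very high barrier. It also expected a late transition state, with the breaking bond from carbon to hydrogen markedly stretched and the bond between the two hydrogens already close to complete.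

The geometry of the saddle point is the natural place to begin, starting with the bond that forms. The optimised structure has H3-H9 measuring 0.84 Å at the transition state, set against H3-H9 measuring 0.76 Å at the product end of the path. On this distance, the blind forecast of 0.95 Å for H3-H9 at the transition state was 0.11 Å too long, which counts as a hit. The next bond to ask about is C3-H3. The path starts from C3-H3 measuring 1.11 Å at the reactant end of the path and reaches C3-H3 measuring 1.85 Å at the transition state. The forecast of 1.55 Å for C3-H3 was 0.30 Å too short. For the other carbon, the corresponding pair of values is C9-H9 measuring 1.10 Å at the reactant end of the path and C9-H9 measuring 2.00 Å at the transition state.

How far has each bond come by electronic criteria? A convention is needed here: by bond order is meant the Wiberg bond order in the IAO basis, by charge the IAO charge. In these terms H3-H9 stands at 77% of its change in bond order at the transition state, and C3-H3 stands at 79% of its change in bond order. For the third bond, C9-H9 stands at 82% of its change in bond order. Across the set, the three forming and breaking bonds have made 79% of their change in bond order on average, and the analysis assigns a synchronicity of 0.98 at the transition state. As to where the saddle point lies along the path, the blind forecast that the transition state would be late holds: this is a late transition state.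

The charges on the departing hydrogens can be followed in the same scheme. H3 carries a charge of 0.12 e on H3 at the reactant end of the path and a charge of 0.00 e on H3 at the transition state. H9 carries a charge of 0.12 e on H9 at the reactant end of the path and a charge of -0.06 e on H9 at the transition state.

There remains the question of height. For the energies, what follows is electronic energy at B3LYP-D3(BJ)/def2-SVP in the gas phase wherever nothing else is named, with each barrier counted from the minimum at the reactant end of the path. The two ends of the path are separated by a reaction energy in electronic energy between the minima at the two ends of the path at B3LYP-D3(BJ)/def2-SVP in the gas phase that comes to 88.0 kcal/mol. The calculation finds a 93.8 kcal/mol barrier in electronic energy above the minimum at the reactant end of the path at B3LYP-D3(BJ)/def2-SVP in the gas phase. Regarding this quantity, the blind forecast of 118.0 kcal/mol for the barrier in electronic energy above the minimum at the reactant end of the path at B3LYP-D3(BJ)/def2-SVP in the gas phase was 24.2 kcal/mol too high.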